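Seeing the two structures, the forecaster thought first of the acid proton on the proline unit and of where it should go. The step as drawn is `O(C(c1n(C)c2c(c1[CH:6]=[O:5])ccc(Cl)c2)=O)CC.O=[C:10]([C@H]1[N:4]([C:2]2=[CH:7]CCCC2)CCC1)[OH:11]>>Clc1ccc2c([C@@H:6]([C@@H:7]3/[C:2](CCCC3)=[N+:4]3\[C@H]([C:10](=O)[O-:11])CCC3)[OH:5])c(n(c2c1)C)C(OCC)=O`. In kind, the step is an addition of a proline enamine to an aldehyde.

The substrate is an indole with an ester group and, on the neighbouring ring carbon, a formyl group; it also carries a chlorine on the benzene ring and a methyl group on nitrogen. The enamine has a five-membered proline ring joined through its nitrogen to a six-membered carbon ring. In the reactants, C6 and O5 make up the formyl group, C2 and C7 are the enamine double bond, N4 is the enamine nitrogen, and H11 sits on O11 of the acid. Between the two sides, C6-C7 forms, O5-H11 forms and H11-O11 breaks. C2-C7 falls to a single bond, N4-C2 rises to a double bond, and C6-O5 falls to a single bond. In the product, N4 carries a formal positive charge and O11 a formal negative one.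

The forecaster reasoned that the aldehyde was fairly electrophilic, with the chlorine adding a little pull and the indole giving some of that back. The forecaster judged the enamine a good donor and expected the acid to activate the carbonyl strongly. Charge separation should be costly, but the forecaster reasoned that the two charges would stay close together. The forecaster argued that the attraction between the two partners would offset much of the intrinsic barrier. The forecaster reasoned that the lost enamine conjugation would keep the barrier positive.

For the proton, the forecaster reasoned that an alkoxide was far more basic than a carboxylate, so the transfer should keep pace with carbon-carbon bond formation. The forecaster pictured H11 close to the centre between the two oxygens and very slightly nearer O5. The H11-O11 bond should be strongly stretched, and the O5-H11 distance should be about equal to it.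

The energies and structures were computed with OrbMol v2 (a neural network potential). Now for the energies: the measure is gas-phase electronic energy, from the separated molecules, unless noted. For this step the calculation arrives at a barrier of 4.1 kcal/mol. The blind forecast of 7.0 kcal/mol for the barrier came out 2.9 kcal/mol too high. The balance of the whole step is a reaction energy of -9.2 kcal/mol, between the separate, relaxed molecules of the two sides. One initial conformer lies behind the barrier.

Next comes the carbon skeleton. The product has C6-C7 of length 1.60 Å at the end of the path, and the saddle point shows C6-C7 of length 2.17 Å in the transition structure. GFN2-xTB yielded the bond orders, of Wiberg's kind. The new link carries a bond order of 0.35 for C6-C7 at the saddle point. In the enamine part, the computed structure shows a bond order of 1.35 for C2-C7 beside a bond order of 1.38 for N4-C2. The aldehyde and the acid contribute a bond order of 1.30 for C6-O5 and a bond order of 1.36 for O11-C10.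

That leaves the proton. Around H11 the saddle point has a bond order of 0.26 for H11-O11 and a bond order of 0.57 for O5-H11. On the acid side, the reactant has an H11-O11 separation of 0.98 Å at the reactant end of the path, and the saddle point has H11-O11 of length 1.33 Å at the saddle point. The forecast of 1.22 Å for H11-O11 proved 0.11 Å too short. On the receiving side, the product has O5-H11 measuring 0.99 Å at the path's product end, and the saddle point has O5-H11 at 1.10 Å in the transition structure. The forecast of 1.19 Å for O5-H11 proved 0.09 Å too long. The potential was trained to match ωB97M-V/def2-TZVPD. To agree with DFT on similar steps, the energy of the saddle point was lowered by three tenths of a kcal/mol.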